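What can I read off this step from its structures alone, before any number comes in? Here it is: `[CH2:8]=[S+:7][O-:5].C[C:6](C)=[CH:4]C(F)F>>C[C:6]1(C)[CH2:8][S:7][O:5][C@H:4]1C(F)F`

Look at the groups on the reacting atoms of the alkene `C[C:6](C)=[CH:4]C(F)F`. C6 carries two methyl groups, and C4, its partner across the double bond, carries a difluoromethyl group and one hydrogen. The other molecule on the left, `[CH2:8]=[S+:7][O-:5]`, has a methylene end, C8, double-bonded to S7, and S7 is joined to O5; as drawn, S7 bears a formal positive charge and O5 a formal negative charge.

The step drawn here, read from left to right, is a 1,3-dipolar cycloaddition of a sulfine (a thiocarbonyl oxide) to an alkene.

The right side holds one molecule, `C[C:6]1(C)[CH2:8][S:7][O:5][C@H:4]1C(F)F`, with a ring of five atoms and no formal charges. Two bonds are new there: C8-C6 forms between the methylene end and the carbon bearing the two methyl groups, and O5-C4 forms between the oxygen and the carbon bearing the difluoromethyl group. C8-S7 drops to a single bond, and C6-C4 drops to a single bond. No bond is gone from the drawing. C4 is a stereocentre of the product, drawn with one defined configuration.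

A reaction energy here is the product side's energy less the reactant side's, taken between the separate, relaxed molecules of the two sides; a single level serves throughout, B3LYP-D3(BJ)/def2-SVP in the gas phase, for geometries and harmonic frequencies too; the class is one in which two molecules become one. The correction of this step is +5.2 kcal/mol: its reaction energy is -45.4 kcal/mol in electronic energy and -40.2 kcal/mol with zero-point energy. Every vibration keeps some energy even at absolute zero, its zero-point energy; where two molecules join, part of their translation and rotation turns into new vibrations, which add to the product side's zero-point energy. Over all 22,029 computed steps in which two molecules become one, whatever their class, none larger than 28 non-hydrogen atoms, the median of the corrections is +4.5 kcal/mol and four in five fall between +3.4 kcal/mol and +5.6 kcal/mol; so a step of no known class is estimated by its electronic reaction energy plus 4.5 kcal/mol, with 1.1 kcal/mol as the margin. That margin comes from the classes counted, most of them cycloadditions, and holds less often outside them. Counting this class alone, 512 steps give a median correction of +4.7 kcal/mol, four in five between +4.3 kcal/mol and +5.1 kcal/mol; the step told here stands over that range. The class's rule gives a further step's reaction energy with zero-point energy as its electronic reaction energy plus 4.7 kcal/mol, give or take 0.4 kcal/mol (how far that range reaches from its median); the margins told here describe the correction's spread, not the reaction energy's accuracy. Here the rule by the count of molecules yields -40.9 kcal/mol and the calculation -40.2 kcal/mol: a gap of 0.7 kcal/mol, inside that rule's margin of 1.1 kcal/mol. By the class's rule the estimate is -45.4 kcal/mol plus 4.7 kcal/mol, or -40.7 kcal/mol: a gap of 0.5 kcal/mol to the computed -40.2 kcal/mol, outside that rule's margin of 0.4 kcal/mol; here the class's rule comes nearer. The def2-SVP basis is too small for the bonds of oxidised sulfur. B3LYP-D3(BJ)/def2-SVP puts this step's electronic reaction energy too low: on the same geometries ωB97M-V/def2-TZVP gives -34.5 kcal/mol.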